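`FC(F)(F)[C:9]#[N+:7][O-:8].C/[CH:2]=[CH:5]/C=O>>C[C@H:2]1[C:9](C(F)(F)F)=[N:7][O:8][C@@H:5]1C=O`

`Fc1ccc([C:9]#[N+:7][O-:8])cc1.C/[CH:2]=[CH:5]/C=O>>C[C@@H:2]1[C:9](c2ccc(F)cc2)=[N:7][O:8][C@H:5]1C=O`

Each of the two reactions drawn here, read from left to right, is a 1,3-dipolar cycloaddition of a nitrile oxide to an alkene.

The single change between the two structures lies in the group on C9 of the nitrile oxide: the trifluoromethyl member carries a trifluoromethyl group there, and the 4-fluorophenyl member carries a benzene ring with fluorine at the position opposite its link to C9. Each nitrile oxide has the atom sequence C9, N7, O8, with a triple bond between C9 and N7, a formal positive charge on N7 and a formal negative charge on O8. The alkene partner is the same molecule in both members, an unsaturated aldehyde: a double bond joins C2 to C5, C2 bears a methyl group and C5 bears the aldehyde group. In both members two bonds form, C9-C2 and O8-C5. No bond is drawn as breaking. C9-N7 is drawn triple in the reactant and double in the product, and C2-C5 drops to a single bond. The varied group sits directly on C9, an atom that gains a bond; the fluorine of the 4-fluorophenyl member stands further off, at the far end of its ring. Each product holds a ring of five atoms, C2, C9, N7, O8 and C5, with no formal charges. That ring carries the methyl group on C2, the aldehyde group on C5 and the varied group on C9.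

Both media use one set of geometries, optimised in the gas phase; for either member a barrier is the height above the separated molecules; no lower barrier is named where the two lie within 1.0 kcal/mol; electronic energy and the level B3LYP-D3(BJ)/def2-SVP apply to every barrier here.

In the gas phase one finds a barrier of 6.1 kcal/mol for the trifluoromethyl member and of 8.1 kcal/mol for the 4-fluorophenyl member: the trifluoromethyl member has the lower barrier, by 2.0 kcal/mol.

The trifluoromethyl member's barrier stands at 7.0 kcal/mol and the 4-fluorophenyl member's at 9.2 kcal/mol in a conductor-like polarizable continuum model of toluene; the trifluoromethyl member's is the lower by 2.2 kcal/mol.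

The barriers move by +0.9 kcal/mol for the trifluoromethyl member and by +1.1 kcal/mol for the 4-fluorophenyl member between the gas phase and the conductor-like model of toluene; with its sign, as the 4-fluorophenyl member's barrier less the trifluoromethyl member's, the gap reads +2.0 kcal/mol and then +2.2 kcal/mol: a move of 0.2 kcal/mol.

Among 781 counted pairs that 884 reactions of the class form, the sizes of the moves have these medians: 0.9 kcal/mol for a barrier, 0.2 kcal/mol for a gap; for eight of ten gaps the move is 0.4 kcal/mol or less; among the 445 pairs with a called gap in the gas phase the order is the same in the conductor-like model of toluene for 420, the other way round for none and too close to call for 25; this pair is among those counted.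

For a further pair of this class, the gap in the gas phase stands for the gap in the conductor-like model of toluene, give or take 0.4 kcal/mol in eight cases of ten; a barrier by itself moves by 0.9 kcal/mol in the median, at least twice as far as a gap (0.2 kcal/mol); these numbers leave aside how near the continuum model comes to the truth.

Worked on this pair: a move of 0.2 kcal/mol, within the allowance of 0.4 kcal/mol; the pair's order holds: the trifluoromethyl member has the lower barrier in the gas phase and in the conductor-like model of toluene.

How often such an estimate holds was counted on some computed cases of the class; for further cases it may hold less often.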